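In `C/[CH:1]=[C:3](/O)[N:8](O)[C:2](N)=O>>C[C@H:1]([C:2](N)=O)/[C:3](O)=[N:8]/O`, C1 carries a methyl group and one hydrogen and is joined by a double bond to C3. C3 carries a hydroxyl group and N8, so the reactant is an enol whose oxygen-bearing carbon also holds a nitrogen. N8 carries a hydroxyl group of its own and C2. C2 is the carbon of a carbamoyl group: it bears a carbonyl oxygen and an amino group, and its one link to the rest of the molecule is the bond to N8. Steps of two public data sets, computed anew, with the same pattern of forming, breaking and order-changing bonds between the same elements make up its class. The step starts from one molecule and ends in one molecule, an isomer of the reactant. C1, C3 and N8 make a chain of three atoms, and the carbamoyl group changes its point of attachment from one end of that chain to the other. N8-C2 breaks and C2-C1 forms, so one bond is lost and one is new. In the same step, C3-C1 drops to a single bond and N8-C3 rises to a double bond. No hydrogen changes its atom: the hydroxyl groups on C3 and N8 stay in place, as do the methyl group and the hydrogen on C1, and C2 keeps its carbonyl oxygen and amino group. At the saddle point the reacting atoms C1, C2, C3 and N8 form a ring of four atoms. In the product, C1 is a stereocentre bearing hydrogen, the methyl group, C2 and C3, while C3 bears its hydroxyl group and a double bond to N8, and N8 bears its hydroxyl group alone. Counted from the minimum at the reactant end of the path: electronic energies, gas phase, geometries from B3LYP-D3(BJ)/def2-SVP throughout. This step's barrier reads 53.3 kcal/mol at B3LYP/def2-SVP and 53.5 kcal/mol at B3LYP-D3(BJ)/def2-SVP, a move by +0.2 kcal/mol. Of its class 196 steps are computed alike: for them that move has a median of -0.1 kcal/mol, and eight of ten lie between -1.3 kcal/mol and +0.7 kcal/mol: this step lies inside that span. Between B3LYP/def2-SVP and B3LYP-D3(BJ)/def2-SVP the class's median move is small, -0.1 kcal/mol: on a next step of this class computed alike it is the allowance that counts: 1.2 kcal/mol around the barrier at B3LYP/def2-SVP with the median added, as in eight of ten or more of these steps. For this step the sum is 53.2 kcal/mol and the barrier at B3LYP-D3(BJ)/def2-SVP 53.5 kcal/mol: 0.3 kcal/mol apart, within the allowance; without the median added the miss is 0.2 kcal/mol; this step is itself among the 196 steps counted.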